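What could the forecaster see, and what stayed hidden? Hidden were every energy, every length and every charge of the calculation. Visible was the step as drawn, `C[S:3]CC1OCCO1.C=CC[CH2:6][Br:8]>>C=CC[CH2:6][S@+:3](C)CC1OCCO1.[Br-:8]`. The step drawn here, read from left to right, is a bimolecular alkylation of a sulfide by an alkyl halide to a sulfonium salt. Partner A is `C[S:3]CC1OCCO1`, which bears S3, and partner B is `C=CC[CH2:6][Br:8]`, which bears C6 and Br8.

A careful reader begins with the drawing. Partner A carries S3 between a methyl group and a methylene group, and that methylene is joined to a five-membered ring holding two oxygen atoms. Partner B is a chain of four carbons with a terminal double bond at one end and bromine at the other, and C6 is the methylene carbon that bears Br8. S3-C6 forms and C6-Br8 breaks, so two neutral molecules become a sulfonium cation and a bromide anion.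

What would somebody conclude from this alone? The forecaster reasoned that the double bond would stand one carbon removed from C6 and would give that carbon no direct help. The forecaster judged that partner B should behave like a simple primary bromide. The forecaster expected the ring on the sulfur side to cost the nucleophile only a little, with its oxygen atoms remote from the reacting centre. From this the forecaster guessed a value for the barrier above the complex of the two partners. The forecaster reasoned that a large sulfur atom would give a long forming bond at the transition state. It guessed a distance for that bond and another for the stretched carbon-bromine bond. The forecaster concluded that the two bonds would be stretched in similar proportion, so the transition state should be central.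

Each of those claims needs its own test, and the orbitals of the two partners come ahead of them all. Which filled orbital faces which empty one? One pairing joins the HOMO of partner A at -6.3 eV at B3LYP-D3(BJ)/ma-def2-SVP (with p functions on hydrogen) with the LUMO of partner B at -0.6 eV at B3LYP-D3(BJ)/ma-def2-SVP (with p functions on hydrogen). The reverse pairing joins the HOMO of partner B at -7.4 eV at B3LYP-D3(BJ)/ma-def2-SVP (with p functions on hydrogen) with the LUMO of partner A at 0.3 eV at B3LYP-D3(BJ)/ma-def2-SVP (with p functions on hydrogen). The gap from the HOMO of partner A to the LUMO of partner B at B3LYP-D3(BJ)/ma-def2-SVP (with p functions on hydrogen), 5.8 eV, is smaller than the gap from the HOMO of partner B to the LUMO of partner A at B3LYP-D3(BJ)/ma-def2-SVP (with p functions on hydrogen), 7.7 eV.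

Next comes the geometry, beginning with the bond that is lost. What does the bromide-bearing carbon look like at each point? The optimised structures have a C6-Br8 distance of 1.99 Å at the reactant end of the path, and then a C6-Br8 distance of 2.56 Å at the transition state. The forecast of 2.45 Å for C6-Br8 came out 0.11 Å too short, which counts as a hit.

The new bond needs a reference point of its own. The product end supplies one, with an S3-C6 distance of 1.84 Å at the product end of the path, and the saddle point has an S3-C6 distance of 2.52 Å at the transition state. The forecast of 2.40 Å for S3-C6 came out 0.12 Å too short, which counts as a hit.

Only now can the energy be asked about, and its terms have to be fixed beforehand. Unless something else is named, an energy here is an electronic energy at ωB97M-V/def2-TZVP on geometries from B3LYP-D3(BJ)/ma-def2-SVP (with p functions on hydrogen) in a conductor-like polarizable continuum model of acetonitrile, and a barrier is counted from the complex of the two partners; the geometries were optimised in that medium too. Does the surrounding medium matter to the climb? In the calculation, going from the gas phase to a conductor-like polarizable continuum model of acetonitrile at B3LYP-D3(BJ)/ma-def2-SVP (with p functions on hydrogen), both on the geometries optimised in a conductor-like polarizable continuum model of acetonitrile, in electronic energy, lowers the barrier, counted from the separated molecules, by 7.6 kcal/mol. Where do the two ends of the path stand relative to each other? They are separated by a reaction energy of -9.1 kcal/mol in electronic energy between the minima at the two ends of the path at ωB97M-V/def2-TZVP//B3LYP-D3(BJ)/ma-def2-SVP (with p functions on hydrogen) in a conductor-like polarizable continuum model of acetonitrile. How high, then, is the climb itself, and how much does the answer depend on the functional? On the geometries optimised at B3LYP-D3(BJ)/ma-def2-SVP (with p functions on hydrogen), the saddle point's and those of the minima on both sides, the barrier in electronic energy above the complex of the two partners in a conductor-like polarizable continuum model of acetonitrile comes to 15.6 kcal/mol at B3LYP-D3(BJ)/ma-def2-SVP (with p functions on hydrogen), 15.4 kcal/mol at B3LYP-D3(BJ)/def2-TZVP, 18.3 kcal/mol at PBE0-D3(BJ)/def2-TZVP, 22.2 kcal/mol at ωB97X-D/def2-TZVP and 21.3 kcal/mol at ωB97M-V/def2-TZVP. As for the height, the blind forecast of 22.0 kcal/mol for the barrier in electronic energy above the complex of the two partners at ωB97M-V/def2-TZVP//B3LYP-D3(BJ)/ma-def2-SVP (with p functions on hydrogen) in a conductor-like polarizable continuum model of acetonitrile came out 0.7 kcal/mol too high, which counts as a hit.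

Two distances and one energy still leave open how far the electrons have moved, and that calls for a definition. Charges are IAO charges and bond orders are Wiberg bond orders in the IAO basis, at B3LYP-D3(BJ)/ma-def2-SVP (with p functions on hydrogen). How much charge has crossed between the partners? In the computed structure, partner A has given up 0.30 e of charge at the transition state, and partner B has taken up 0.30 e of charge at the transition state. What do the bonds themselves say at that point? The saddle point carries a bond order of 0.37 for S3-C6 at the transition state and a bond order of 0.44 for C6-Br8. Measured against both ends of the path, S3-C6 has made 38% of its change in bond order, and C6-Br8 has made 54% of its change in bond order. The two forming and breaking bonds have made 46% of their change in bond order on average. One last check concerns the path as a whole, and along the path the bonds change in one stage. The blind forecast that the transition state would be central holds: the transition state is central.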